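Study note, one step. What the forecaster could see: the structures, the bonds that change, the level, the medium and what was asked. What it could not see: any number from the calculation.

The step as drawn: `C[C:8]1=[N+:5]([O-:4])CCC1.C/[CH:3]=[CH:9]/C>>C[C@:8]12CCC[N:5]1[O:4][C@H:9](C)[C@H:3]2C`.

The step drawn here, read from left to right, is a 1,3-dipolar cycloaddition of a nitrone to an alkene.

Partner A is `C[C:8]1=[N+:5]([O-:4])CCC1`, which bears O4, N5 and C8, and partner B is `C/[CH:3]=[CH:9]/C`, which bears C3 and C9.

Reading the drawing first. In partner A, C8 carries a methyl group and a double bond to N5, N5 carries the formal positive charge, and O4 carries the formal negative charge. C8 and N5 both sit in a five-membered ring. In partner B, C3 and C9 share the double bond and each carries one methyl group. Two bonds form: C8-C3 and O4-C9. C8-N5 drops to a single bond, and so does C3-C9. The product has two fused five-membered rings, and C8 ends up with four neighbours other than hydrogen.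

Now the forecast. The forecaster reasoned that C8 should be the end with the larger orbital coefficient. It mistook the oxygen end for the less nucleophilic one toward the alkene; in a nitrone the oxygen is the more nucleophilic end, and the carbon has the larger coefficient in the LUMO, not the HOMO. On the forecaster's premises, the carbon-carbon bond should normally be somewhat ahead of the carbon-oxygen bond. The forecaster reasoned that the new quaternary centre at C8 should keep C8-C3 longer than usual at the transition state, and that the small oxygen end should close in more tightly. The forecaster expected C8-C3 to come out a little longer than O4-C9.

For the barrier, the forecaster reasoned that an unactivated disubstituted alkene should be a sluggish partner. It thought that a disubstituted, ring-bound nitrone carbon would add costs in entropy. The new quaternary centre and the trans alkene should add to the estimate as well.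

For the look of the transition state, the forecaster judged that both new bonds would still be long against their product values, so the saddle point should be central rather than late. It argued, mistakenly, that the exothermic formation of two new single bonds should keep the saddle point from being early; by Hammond's postulate, exothermicity favours an early one.

Now the calculation, geometry first. How long is the carbon-carbon contact at the saddle point? The optimised structure has C8-C3 measuring 2.19 Å at the transition state.

The forecast of 2.25 Å for C8-C3 is 0.06 Å longer than the calculated value and counts as a hit.

And the contact on the oxygen side? Here the same structure has O4-C9 measuring 2.05 Å.

The forecast of 2.08 Å for O4-C9 is 0.03 Å longer than the calculated value and counts as a hit.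

For reference, the closed ring has C8-C3 measuring 1.55 Å at the product end of the path and O4-C9 measuring 1.43 Å.

How far have the bonds come? One convention to note: by bond order is meant the Wiberg bond order in the IAO basis, by charge the IAO charge, at B3LYP-D3(BJ)/def2-SVP. The saddle point carries a C8-C3 bond order of 0.41 at the transition state and an O4-C9 bond order of 0.38. Bonds already present in the partners stand at a C8-N5 bond order of 1.27, a C3-C9 bond order of 1.45 and an N5-O4 bond order of 1.20. C8-C3 has made 42% of its change in bond order, and O4-C9 has made 40% of its change in bond order. The two forming bonds have made 41% of their change in bond order on average.

The blind forecast that the transition state would be central holds: the saddle point is central.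

On timing, C8-C3 and O4-C9 are about equally far along at the transition state. The calculation assigns a synchronicity of 0.98 at the transition state. Along the path the bonds change in one stage, and along the path C8-C3 and O4-C9 change together.

Energies now. Unless the sentence names something else, read every energy as free energy (harmonic, 1 atm) at PBE0-D3(BJ)/def2-TZVP on geometries from B3LYP-D3(BJ)/def2-SVP in the gas phase and every barrier as measured from the complex of the two partners.

On the frontier orbitals, the gap from the HOMO of partner A to the LUMO of partner B at B3LYP-D3(BJ)/def2-SVP, 6.2 eV, and the gap from the HOMO of partner B to the LUMO of partner A at B3LYP-D3(BJ)/def2-SVP, 6.4 eV, are about the same.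

For the cost of reshaping the two molecules, the electronic distortion energy of partner A at B3LYP-D3(BJ)/def2-SVP in the gas phase, 20.4 kcal/mol, is larger than that of partner B, 13.0 kcal/mol.

The 20.4 kcal/mol of electronic energy to distort partner A, the 13.0 kcal/mol of electronic energy to distort partner B and the electronic interaction energy of -21.3 kcal/mol between them add up to the barrier of 12.1 kcal/mol in electronic energy above the separated molecules at B3LYP-D3(BJ)/def2-SVP in the gas phase.

Across the whole step, the calculation has a -12.7 kcal/mol reaction energy in free energy (harmonic, 1 atm) between the minima at the two ends of the path at PBE0-D3(BJ)/def2-TZVP//B3LYP-D3(BJ)/def2-SVP in the gas phase.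

The number to remember for the climb is a barrier of 26.0 kcal/mol in free energy (harmonic, 1 atm) above the complex of the two partners at PBE0-D3(BJ)/def2-TZVP//B3LYP-D3(BJ)/def2-SVP in the gas phase.

The blind forecast of 21.0 kcal/mol for the barrier in free energy (harmonic, 1 atm) above the complex of the two partners at PBE0-D3(BJ)/def2-TZVP//B3LYP-D3(BJ)/def2-SVP in the gas phase lies 5.0 kcal/mol under the calculated value.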